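Look at the starting molecule, `[H]/N=[CH:3]\[N:7](O)/[C:6](N)=[CH:4]\O`, and read off what sits around the reacting atoms. N7 carries a hydroxyl group and is bonded to two carbons, C3 and C6. C3 is the carbon of an imine group. C6 bears an amino group and is doubly bonded to C4, and C4 carries a hydroxyl group of its own. Now look at the product, `[H]/N=[CH:3]\[CH:4](O)/[C:6](N)=[N:7]/O`. What has moved? The imine carbon has: N7-C3 breaks and C4-C3 forms. Along the way C6-C4 drops to a single bond and N7-C6 rises to a double bond. The four reacting atoms C3, N7, C6 and C4 form a ring of four atoms at the transition state.

How high is the barrier for this shift, and what does that height mean in time? You need a convention for energies at this point: unless something else is named, an energy here is a free energy (low modes after Grimme, 1 M) at ωB97M-V/def2-TZVP on geometries from B3LYP-D3(BJ)/def2-SVP in the gas phase, and a barrier is counted from the minimum at the reactant end of the path. For the migration of the imine carbon the calculation finds a barrier in free energy (low modes after Grimme, 1 M) above the minimum at the reactant end of the path at ωB97M-V/def2-TZVP//B3LYP-D3(BJ)/def2-SVP in the gas phase that comes to 39.5 kcal/mol.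

What is a rate constant here? It is what transition state theory gives for such a barrier at one temperature, for the gas phase. And a half-life? It is the time after which half of the starting molecules are left at that rate constant. Carried through for this molecule, the theory delivers an Eyring rate constant of 5.6 x 10^-10 s-1 at 393 K (120 °C), from the free energy (low modes after Grimme, 1 M) barrier carried to that temperature. That rate constant yields a half-life of 39.3 y at 393 K (120 °C), from the free energy (low modes after Grimme, 1 M) barrier carried to that temperature. Such a time is measured in decades, about the span of a working life. Take these figures with the caution they need. None of these times is sharper than the barrier behind it, and a barrier at this level may be off by 3 to 5 kcal/mol, which at room temperature is a factor of about 160 to 4,600 in rate.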